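Question: for the step `Fc1ccc([N:8]=[N+:9]=[N-:3])cc1.CCO[C:5](C)=[CH2:1]>>CCO[C@:5]1(C)[N:3]=[N:9][N:8](c2ccc(F)cc2)[CH2:1]1`, how high is the barrier at each of three levels of theory on the same optimised structures?

Two bonds have to be made, N8-C1 and N3-C5, and the drawing shows none breaking outright. C1-C5 drops to a single bond, and N8-N9 drops to a single bond. N8 is the azide nitrogen that carries the fluorophenyl ring, and N3 is the terminal one. C1 is the methylene end of the alkene, and C5 carries the ethoxy and methyl groups. The product thus holds a five-membered ring of N8, N9, N3, C5 and C1.

As drawn, from left to right, this step is a 1,3-dipolar cycloaddition of an azide to an alkene.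

The saddle point and the minima on both sides were optimised at B3LYP-D3(BJ)/def2-SVP, where the reacting atoms at the saddle point form a ring of five atoms. The levels PBE0-D3(BJ)/def2-SVP and M06-2X/def2-TZVP are single points on those structures. What barrier does each level give for closing the ring, and how does each of the two single-point values stand against the value at the geometry's own level?

For the energies, the setting, unless another is named: electronic energy, B3LYP-D3(BJ)/def2-SVP, the gas phase, with a barrier measured from the separated molecules. The calculation starts from an 18.6 kcal/mol barrier at B3LYP-D3(BJ)/def2-SVP in the gas phase, in electronic energy, above the separated molecules. The single point taken next, which keeps the basis set, yields an 18.9 kcal/mol barrier at PBE0-D3(BJ)/def2-SVP//B3LYP-D3(BJ)/def2-SVP in the gas phase, in electronic energy, above the separated molecules. The remaining single point, with its own functional and basis set, yields a 27.5 kcal/mol barrier at M06-2X/def2-TZVP//B3LYP-D3(BJ)/def2-SVP in the gas phase, in electronic energy, above the separated molecules.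

Now the reaction energies for reaching the ring product `CCO[C@@]1(C)CN(c2ccc(F)cc2)N=N1`. The geometry's own level has a -25.4 kcal/mol reaction energy at B3LYP-D3(BJ)/def2-SVP in the gas phase, in electronic energy, between the separate, relaxed molecules of the two sides. The next single point has a -32.9 kcal/mol reaction energy at PBE0-D3(BJ)/def2-SVP//B3LYP-D3(BJ)/def2-SVP in the gas phase, in electronic energy, between the separate, relaxed molecules of the two sides. The last has a -24.9 kcal/mol reaction energy at M06-2X/def2-TZVP//B3LYP-D3(BJ)/def2-SVP in the gas phase, in electronic energy, between the separate, relaxed molecules of the two sides.

That leaves the shifts in the barrier, taken in the same order of levels. For the single point that keeps the basis set, from B3LYP-D3(BJ)/def2-SVP to PBE0-D3(BJ)/def2-SVP//B3LYP-D3(BJ)/def2-SVP the barrier, counted from the separated molecules, moves by 0.3 kcal/mol: the two values count as about the same; both barriers are in electronic energy in the gas phase. For the remaining single point, from B3LYP-D3(BJ)/def2-SVP to M06-2X/def2-TZVP//B3LYP-D3(BJ)/def2-SVP the barrier, counted from the separated molecules, rises by 8.9 kcal/mol; both barriers are in electronic energy in the gas phase.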